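`Cn1c(O)[cH:2][cH:7][cH:4]1`

Two bonds carry this step: C7-H7 breaks and C4-H7 forms, so H7 passes from one ring carbon to its neighbour. The starting material `Cn1[cH:4][cH:7][cH:2]c1O` is a five-membered ring that holds one nitrogen, with a methyl group on that nitrogen and a hydroxyl group on the adjacent carbon. C4 is the ring carbon on the other side of the nitrogen, C7 is joined to C4, and C2 is joined to C7. In the product `CN1[CH2:4][C-:7]=[CH:2][C+]1O`, C4 bears two hydrogens, C7 bears none and is drawn with a negative formal charge, and the carbon that holds the hydroxyl group is drawn with a positive formal charge. The whole change reads `Cn1c(O)[cH:2][cH:7][cH:4]1>>CN1[C+](O)[CH:2]=[C-:7][CH2:4]1`. At the saddle point C4, H7 and C7 form a three-membered ring, while C2 lies outside it.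

The saddle point and the minima on both sides were optimised at B3LYP-D3(BJ)/def2-SVP; every other level is a single point on those geometries. How high is the barrier for this hydrogen shift? How does the number differ when the level is exchanged? For what comes next, energies are given in electronic energy at B3LYP-D3(BJ)/def2-SVP in the gas phase, unless something else is named, and a barrier is counted from the minimum at the reactant end of the path.

The shifts are taken in turn, beginning with the level closest in name to that of the geometries. In the calculation, in electronic energy in the gas phase, the change from B3LYP-D3(BJ)/def2-SVP to B3LYP/def2-SVP//B3LYP-D3(BJ)/def2-SVP moves the barrier, counted from the minimum at the reactant end of the path, by 0.1 kcal/mol, which counts as about the same. For the remaining level, in electronic energy in the gas phase, the change from B3LYP-D3(BJ)/def2-SVP to ωB97M-V/def2-TZVP//B3LYP-D3(BJ)/def2-SVP lowers the barrier, counted from the minimum at the reactant end of the path, by 3.2 kcal/mol.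

The barriers themselves come in the same order of levels. The optimised structures yield a 70.7 kcal/mol barrier in electronic energy above the minimum at the reactant end of the path at B3LYP-D3(BJ)/def2-SVP in the gas phase. The single points at the second level give a 70.6 kcal/mol barrier in electronic energy above the minimum at the reactant end of the path at B3LYP/def2-SVP//B3LYP-D3(BJ)/def2-SVP in the gas phase. The third level returns a 67.5 kcal/mol barrier in electronic energy above the minimum at the reactant end of the path at ωB97M-V/def2-TZVP//B3LYP-D3(BJ)/def2-SVP in the gas phase.

What does the product cost relative to the reactant? The energy difference between the two optimised minima comes out as a reaction energy of 54.5 kcal/mol in electronic energy between the minima at the two ends of the path at B3LYP-D3(BJ)/def2-SVP in the gas phase. The second level assigns a reaction energy of 54.6 kcal/mol in electronic energy between the minima at the two ends of the path at B3LYP/def2-SVP//B3LYP-D3(BJ)/def2-SVP in the gas phase. The third level has a reaction energy of 51.4 kcal/mol in electronic energy between the minima at the two ends of the path at ωB97M-V/def2-TZVP//B3LYP-D3(BJ)/def2-SVP in the gas phase.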